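Two carbon substituents sit on the reacting atoms in `C[C:7]#[N+:1][CH-:2][C:3](Cc1ccccc1)=[CH2:8]>>C[C:7]1=[N:1][CH:2]=[C:3](Cc2ccccc2)[CH2:8]1`: a methyl group on C7 and a benzyl group on C3. The step drawn here, read from left to right, is a 1,5-electrocyclisation of a C-vinyl nitrile ylide.

The reactant `[CH2:8]=[C:3]([CH-:2][N+:1]#[C:7]C)Cc1ccccc1` is an open chain whose backbone runs from C7 through N1, C2 and C3 to C8. C7 is joined to N1 by a triple bond, and N1 bears a formal positive charge. Its other neighbour, C2, carries one hydrogen and a formal negative charge. C3 carries no hydrogen: its three neighbours are C2, the methylene carbon of the benzyl group and C8, and the link to C8 is a double bond. C8 is a terminal methylene carbon with two hydrogens. The phenyl ring of the benzyl group stands one carbon away from C3, and none of its bonds changes; the same is true of the methyl group on C7.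

The two ends of the backbone are the atoms that join, and C7-C8 is the one new bond. C3-C8 drops to a single bond and C2-C3 rises to a double bond, while C7-N1, triple as drawn in the reactant, is double as drawn in the product. The product `C[C:7]1=[N:1][CH:2]=[C:3](Cc2ccccc2)[CH2:8]1` has a new five-membered ring that contains one nitrogen, and it carries no formal charge. In it C7 bears the methyl group, C2 one hydrogen, C3 the benzyl group and C8 two hydrogens.

The geometries come from B3LYP-D3(BJ)/def2-SVP; the barriers, electronic energies in the gas phase, count from the reactant at its lowest located minimum. -0.9 kcal/mol: by so much this step's barrier moves from B3LYP-D3(BJ)/def2-SVP, 14.4 kcal/mol, to B3LYP-D3(BJ)/def2-TZVP, 13.5 kcal/mol. For that change the class's median is -0.7 kcal/mol over 66 steps computed alike; eight of ten lie between -1.2 kcal/mol and -0.5 kcal/mol; this step lies inside that span. Add the class's median to a barrier at B3LYP-D3(BJ)/def2-SVP: in eight of ten or more of these steps the sum lay within 0.5 kcal/mol of the barrier at B3LYP-D3(BJ)/def2-TZVP; on a next step of the class allow for as much. On this step itself 14.4 kcal/mol with the median added gives 13.7 kcal/mol, 0.2 kcal/mol from the 13.5 kcal/mol at B3LYP-D3(BJ)/def2-TZVP: within that allowance; with nothing added the two barriers lie 0.9 kcal/mol apart; this step is itself among the 66 steps counted.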